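A: Faced with `C[C:1]1(N)[CH2:4][C:7]1=[O:5]`, the forecaster thought at once of a ring carbon leaving as carbon monoxide. C7 is the carbonyl carbon of a three-membered ring, bonded to C1 and to C4. C1-C7 breaks and C4-C7 breaks, and what remains is `C=C(C)N` beside `[C-]#[O+]`.

B: The two ring carbons are not alike as drawn. C1 carries a methyl group and an amino group, and C4 is a methylene. What did the forecaster do with that?

A: The forecaster reasoned that C7 would pull electron density toward O5 as the ring opens. It reasoned that the ring carbons would then take on positive character, and that the amino group would stabilise such a charge on C1. C1-C7 was therefore expected to be the much longer of the two breaking bonds at the saddle point. C4-C7 was expected to be stretched only moderately, as a hinge for the departing carbonyl.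

B: And the height of the climb?

A: The forecaster argued that the amino group and the opening of the small ring should add driving force and bring the barrier down. It reasoned that breaking two carbon-carbon bonds in one motion would still be costly. With one bond pictured as largely gone and the other as partly intact, the forecaster judged that the transition state should lie midway along the path.

B: Then to the optimised structures, geometry before energy. Where do the two bonds start?

A: The ring begins with C1-C7 measuring 1.48 Å at the reactant end of the path and C4-C7 measuring 1.48 Å. At the saddle point, where the reacting atoms form a ring of three atoms, the calculation finds C1-C7 measuring 1.54 Å at the transition state. For this bond, the forecast of 2.15 Å for C1-C7 is 0.61 Å longer than the calculated value.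

B: What about the bond to the methylene?

A: The same structure has C4-C7 measuring 2.07 Å. The forecast of 1.80 Å for C4-C7 is 0.27 Å shorter than the calculated value.

B: Is the motion over the saddle point shared between them?

A: The structure has a single imaginary frequency of 650i cm-1, and within that mode C4-C7 makes up 80% of the stretching of the two breaking bonds in the imaginary mode.

B: How far has the bonding itself changed? Say what the measure is.

A: A word on definitions: charges are IAO charges and bond orders are Wiberg bond orders in the IAO basis, at B3LYP-D3(BJ)/def2-SVP. By that measure C1-C7 stands at 6% of its change in bond order at the transition state, while C4-C7 stands at 39% of its change in bond order. Over both, on average the two breaking bonds stand at 22% of their change in bond order. As to where the saddle point lies on the path, the blind forecast that the transition state would be central does not hold: the transition state is early.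

B: That leaves the energy. Which convention?

A: Throughout, unless something else is named, an energy here is an electronic energy at ωB97M-V/def2-TZVP on geometries from B3LYP-D3(BJ)/def2-SVP in the gas phase, and a barrier is counted from the minimum at the reactant end of the path. The products lie at a reaction energy of -25.3 kcal/mol in electronic energy between the minima at the two ends of the path at ωB97M-V/def2-TZVP//B3LYP-D3(BJ)/def2-SVP in the gas phase. The climb comes out as a 33.9 kcal/mol barrier in electronic energy above the minimum at the reactant end of the path at ωB97M-V/def2-TZVP//B3LYP-D3(BJ)/def2-SVP in the gas phase. On that height, the blind forecast of 28.0 kcal/mol for the barrier in electronic energy above the minimum at the reactant end of the path at ωB97M-V/def2-TZVP//B3LYP-D3(BJ)/def2-SVP in the gas phase lies 5.9 kcal/mol under the calculated value.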